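`C/[CH:6]=[C:2](/C)[C:3](=[O:1])[NH:7]C`

The bonds change within a ring of four atoms at the saddle point: C6, C2, C3 and N7. In the reactant `C/[CH:6]=[C:2](/C)[C:3](=[O:1])[NH:7]C`, N7 is bonded to the carbonyl carbon C3, C3 is bonded to C2, and C2 is joined to C6 by a double bond. In the product `C[CH:6]([C:2](C)=[C:3]=[O:1])[NH:7]C` the methylamino group stands on C6. The whole change is `C/[CH:6]=[C:2](/C)[C:3](=[O:1])[NH:7]C>>C[CH:6]([C:2](C)=[C:3]=[O:1])[NH:7]C`. Reading the two structures against each other gives the list of events. C6-N7 forms. N7-C3 breaks. C6-C2 drops to a single bond, and C2-C3 rises to a double bond. The oxygen O1 stays on C3 throughout, and the nitrogen keeps its hydrogen and its methyl group. The step is thus a migration of nitrogen from one end of a three-carbon chain to the other, and the amide is turned into a ketene that carries an amine next to it.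

Two questions remain open once the structures have been read. How high is the saddle point above the amide? And how much does that figure move when the same stationary points are evaluated with another functional and another basis set? A convention is needed for what comes next: barriers are counted from the minimum at the reactant end of the path; unless something else is named they are given in electronic energy, in the gas phase, at B3LYP-D3(BJ)/def2-SVP. For the geometry's own level the calculation gives a barrier of 58.0 kcal/mol in electronic energy above the minimum at the reactant end of the path at B3LYP-D3(BJ)/def2-SVP in the gas phase. The ketene end of the path is placed by a reaction energy of 24.0 kcal/mol in electronic energy between the minima at the two ends of the path at B3LYP-D3(BJ)/def2-SVP in the gas phase.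

The nearest variant keeps functional and basis set and removes only the dispersion correction. The calculation then gives a barrier of 57.7 kcal/mol in electronic energy above the minimum at the reactant end of the path at B3LYP/def2-SVP//B3LYP-D3(BJ)/def2-SVP in the gas phase. On that comparison, at B3LYP-D3(BJ)/def2-SVP, in electronic energy, the D3(BJ) dispersion term moves the barrier, counted from the minimum at the reactant end of the path, by 0.3 kcal/mol, which counts as about the same.

The next variant changes both the functional and the basis set, as a single point on each of the optimised structures. Here the calculation gives a barrier of 61.4 kcal/mol in electronic energy above the minimum at the reactant end of the path at M06-2X/def2-TZVP//B3LYP-D3(BJ)/def2-SVP in the gas phase. Stated as a difference, going from B3LYP-D3(BJ)/def2-SVP to M06-2X/def2-TZVP//B3LYP-D3(BJ)/def2-SVP, in electronic energy in the gas phase, raises the barrier, counted from the minimum at the reactant end of the path, by 3.5 kcal/mol. For the two ends of the path this variant yields a reaction energy of 21.7 kcal/mol in electronic energy between the minima at the two ends of the path at M06-2X/def2-TZVP//B3LYP-D3(BJ)/def2-SVP in the gas phase.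

The remaining variant uses the same basis set as the previous one with a further functional. The calculation gives a barrier of 59.7 kcal/mol in electronic energy above the minimum at the reactant end of the path at ωB97M-V/def2-TZVP//B3LYP-D3(BJ)/def2-SVP in the gas phase, and the ends of the path are separated by a reaction energy of 21.7 kcal/mol in electronic energy between the minima at the two ends of the path at ωB97M-V/def2-TZVP//B3LYP-D3(BJ)/def2-SVP in the gas phase. What has been established concerns these four descriptions of this saddle point and its two minima alone. Against the geometry's own level, going from B3LYP-D3(BJ)/def2-SVP to ωB97M-V/def2-TZVP//B3LYP-D3(BJ)/def2-SVP, in electronic energy in the gas phase, raises the barrier, counted from the minimum at the reactant end of the path, by 1.8 kcal/mol.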